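How high is the barrier of this step, given that one saddle point can be quoted as several different numbers?

Let us begin with the drawing: `C[C:4]1=[C:6](C)[C@H:5](CC#N)[C:7]1=O>>C[C:4](/[C:6](C)=[CH:5]\CC#N)=[C:7]=O`. The reactant holds a four-membered ring. C5 carries a hydrogen and the cyanomethyl group, C4 and C6 each carry a methyl group, and C7 carries the carbonyl oxygen. Reading across the arrow, C7-C5 breaks, C6-C5 rises to a double bond, C7-C4 rises to a double bond and C4-C6 drops to a single bond.

The step drawn here, read from left to right, is an electrocyclic ring opening of a cyclobutenone to a vinylketene.

From the structures alone, one would expect forces pulling both ways. The forecaster reasoned that opening the ring and gaining a conjugated product should favour the step. It reasoned that the cumulated ketene unit should be costly. The forecaster argued that the reactant should already have a conjugated double bond. The two methyl groups would help both sides about equally. The forecaster assumed that the cyanomethyl group should be a spectator. It concluded that the product should lie somewhat above the reactant. For the climb, the forecaster reasoned that the ring should weaken the stretching C7-C5 bond. It reasoned that the ketene should be only partly formed at the saddle point. The forecaster thought both points should ease the climb.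

Now we need a common frame: barriers are counted from the reactant at its lowest located minimum; unless something else is named they are given in electronic energy, in the gas phase, at ωB97M-V/def2-TZVP//B3LYP-D3(BJ)/def2-SVP. The saddle point stands at a barrier in electronic energy above the reactant at its lowest located minimum at ωB97M-V/def2-TZVP//B3LYP-D3(BJ)/def2-SVP in the gas phase that comes to 33.7 kcal/mol. The blind forecast of 28.0 kcal/mol for the barrier in electronic energy above the reactant at its lowest located minimum at ωB97M-V/def2-TZVP//B3LYP-D3(BJ)/def2-SVP in the gas phase lies 5.7 kcal/mol under the calculated value.

Next we go through the kinds of energy. Zero-point energy is the vibrational energy that a molecule keeps even in its lowest vibrational state. With that term included, the calculation has a barrier in electronic energy with zero-point energy above the reactant at its lowest located minimum at ωB97M-V/def2-TZVP//B3LYP-D3(BJ)/def2-SVP in the gas phase that comes to 32.0 kcal/mol. Enthalpy comes next, with a barrier in enthalpy above the reactant at its lowest located minimum at ωB97M-V/def2-TZVP//B3LYP-D3(BJ)/def2-SVP in the gas phase that comes to 32.0 kcal/mol. Free energy brings a barrier in free energy (harmonic, 1 atm) above the reactant at its lowest located minimum at ωB97M-V/def2-TZVP//B3LYP-D3(BJ)/def2-SVP in the gas phase that comes to 32.3 kcal/mol. Changing the treatment of the low modes gives a barrier in free energy (low modes after Grimme, 1 atm) above the reactant at its lowest located minimum at ωB97M-V/def2-TZVP//B3LYP-D3(BJ)/def2-SVP in the gas phase that comes to 32.2 kcal/mol. Changing the standard state gives a barrier in free energy (harmonic, 1 M) above the reactant at its lowest located minimum at ωB97M-V/def2-TZVP//B3LYP-D3(BJ)/def2-SVP in the gas phase that comes to 32.3 kcal/mol, and with the other treatment of the low modes a barrier in free energy (low modes after Grimme, 1 M) above the reactant at its lowest located minimum at ωB97M-V/def2-TZVP//B3LYP-D3(BJ)/def2-SVP in the gas phase that comes to 32.2 kcal/mol.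

The count can also start elsewhere, and then the calculation has a barrier in electronic energy above the minimum at the reactant end of the path at ωB97M-V/def2-TZVP//B3LYP-D3(BJ)/def2-SVP in the gas phase that comes to 33.2 kcal/mol.

That leaves the place where the step leads. The step has a reaction energy of 8.1 kcal/mol in electronic energy between the minima at the two ends of the path at ωB97M-V/def2-TZVP//B3LYP-D3(BJ)/def2-SVP in the gas phase. The calculation also shows a reaction energy of 8.1 kcal/mol in electronic energy between the separate, relaxed molecules of the two sides at ωB97M-V/def2-TZVP//B3LYP-D3(BJ)/def2-SVP in the gas phase. The geometry method yields a reaction energy of 6.9 kcal/mol in electronic energy between the minima at the two ends of the path at B3LYP-D3(BJ)/def2-SVP in the gas phase. The blind forecast of 4.0 kcal/mol for the reaction energy in electronic energy between the separate, relaxed molecules of the two sides at ωB97M-V/def2-TZVP//B3LYP-D3(BJ)/def2-SVP in the gas phase lies 4.1 kcal/mol under the calculated value.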